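The bonds to be made and broken are named by the atom labels of the reaction as drawn, `COC(=O)C[N+:1](=[CH2:8])[O-:7].N#C[C:2]#[C:3]C#N>>COC(=O)C[N:1]1[CH2:8][C:2](C#N)=[C:3](C#N)[O:7]1`. As drawn, from left to right, this step is a 1,3-dipolar cycloaddition of a nitrone to an alkyne.

Two bonds have to be made, C8-C2 and O7-C3, and no bond has to be broken outright. The nitrone `COC(=O)C[N+:1](=[CH2:8])[O-:7]` supplies three reacting atoms in a row: the methylene carbon C8, the nitrogen N1 and the oxygen O7. C8 bears two hydrogens and is doubly bonded to N1, which carries the positive formal charge. O7 is singly bonded to N1, has no other neighbour and carries the negative formal charge. The third substituent on N1 is a methylene group that bears the methyl ester group, and this side chain has no bond on the list of changes. The alkyne `N#C[C:2]#[C:3]C#N` supplies the other two reacting atoms, C2 and C3, joined by a triple bond. Each of these carbons bears one cyano group and nothing else, and the two ends of the alkyne are alike as drawn. The labels tell them apart: C2 is the carbon that meets C8, and C3 is the carbon that meets O7.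

In the same step, C8-N1 drops to a single bond and C2-C3 drops to a double bond. The product `COC(=O)C[N:1]1[CH2:8][C:2](C#N)=[C:3](C#N)[O:7]1` holds a new five-membered ring with one double bond, between the two carbons that bear the cyano groups. The ester side chain remains on N1, and the formal charges are gone.

The geometries come from B3LYP-D3(BJ)/def2-SVP; the barriers, electronic energies in the gas phase, count from the complex of the two partners. At B3LYP-D3(BJ)/def2-SVP the saddle point lies 0.4 kcal/mol below the separated molecules and above the complex to which they first bind, 8.9 kcal/mol below them: the barriers here count from that complex. The depth of the complex is no sharp number here: in a double-zeta basis close partners borrow each other's basis functions, and that lowers both the complex and the transition state by a few kcal/mol against the separated molecules. This step's barrier is 8.5 kcal/mol at B3LYP-D3(BJ)/def2-SVP and 9.6 kcal/mol at ωB97M-V/def2-TZVP: it moves by +1.1 kcal/mol. In its class, 230 steps computed alike, the same change comes to +2.4 kcal/mol in the median and to between +0.8 kcal/mol and +3.4 kcal/mol in eight of ten: this step lies inside that span. The barrier at B3LYP-D3(BJ)/def2-SVP with the class's median added came within 1.6 kcal/mol of the barrier at ωB97M-V/def2-TZVP in eight of ten or more of these steps: allow for as much on a next step of the class. This step's own sum, 10.9 kcal/mol, misses its barrier at ωB97M-V/def2-TZVP by 1.3 kcal/mol: within the allowance; taken as it is, the barrier at B3LYP-D3(BJ)/def2-SVP misses that at ωB97M-V/def2-TZVP by 1.1 kcal/mol; this step is itself among the 230 steps counted.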